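`C[Si](C)(C)/[CH:4]=[CH:8]\[O:7][CH2:3]/[CH:5]=[CH:1]/C`

A trimethylsilyl group sits on C4 and a methyl group sits on C1, in the reaction as drawn: `C[Si](C)(C)/[CH:4]=[CH:8]\[O:7][CH2:3]/[CH:5]=[CH:1]/C>>C[Si](C)(C)[C@H:4]([C@H:1](C)[CH:5]=[CH2:3])[CH:8]=[O:7]`. C4 carries one hydrogen as well and is double-bonded to C8. C8 is bonded to the ether oxygen O7, and as drawn the silyl group and O7 stand cis across that double bond. On its other side O7 is bonded to the methylene carbon C3. C3 is bonded to C5, and C5 is double-bonded to C1, with C3 and the methyl group trans across that double bond.

Walking along the chain gives C4, C8, O7, C3, C5, C1: six atoms in a row with a carbon-carbon double bond at each end. So the two ends carry the two substituents, and the oxygen stands between the two double bonds.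

Now the right-hand side. C4 and C1 are bonded to each other there, and O7 has lost its link to C3. C8 and O7 make an aldehyde group. C4 sits next to it, still bearing the silyl group. C1 still bears its methyl group and now carries a vinyl group made of C5 and C3, with C3 as the methylene end. C4 and C1 are both stereocentres in the product as drawn.

Bond by bond: C4-C1 forms and O7-C3 breaks. C8-O7 rises to a double bond, and so does C3-C5. C4-C8 drops to a single bond, and so does C5-C1. No hydrogen moves, and the silyl and methyl groups keep their carbons. At the transition state the calculation has the reacting atoms in a ring of six atoms, a chair.

How high is the barrier to this reorganisation?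

Energies are electronic, at B3LYP-D3(BJ)/def2-SVP; the barrier is counted from the minimum at the reactant end of the path; each number in a solvent rests on single points at the gas-phase geometries and is set against the gas phase; 0.5 kcal/mol or less counts as about the same. The calculation gives this rearrangement a barrier of 28.0 kcal/mol in the gas phase. With the conductor-like model, acetonitrile lowers the barrier by 1.2 kcal/mol; toluene lowers it by 0.6 kcal/mol. With SMD, acetonitrile lowers the barrier by 0.8 kcal/mol; toluene lowers it by 0.3 kcal/mol: the second counts as about the same as in the gas phase. Which of the two continuum models is used, the conductor-like one or SMD, moves the barrier by no more than 0.5 kcal/mol for either solvent. The charges are IAO charges. The labelled atoms are the six of the chain as drawn, C4, C8, O7, C3, C5 and C1, and at them C4-C1 forms, O7-C3 breaks, C8-O7 and C3-C5 rise to double bonds, and C4-C8 and C5-C1 drop to single bonds. At the transition state the labelled atoms bear 0.17 e more charge, signs aside, than at the reactant end of the path. In every 100 steps computed alike whose labelled atoms bear over 0.10 e more charge, signs aside, at the transition state, acetonitrile in the conductor-like model lowers the barrier in 73, raises it in 7 and leaves it about the same in 20: this step belongs to the 73 with the lower barrier; in SMD acetonitrile lowers this step's barrier.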